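`C[Si-:8](C)[S@@H+:3]CCc1c(F)c(F)c(F)c(F)c1F>>C[SiH:8](C)[S:3]CCc1c(F)c(F)c(F)c(F)c1F`

`C[Si-:8](C)[S@@H+:3]CCc1cc(F)cc(F)c1>>C[SiH:8](C)[S:3]CCc1cc(F)cc(F)c1`

The two reactions drawn here belong to one class: read from left to right, each is a shift of a hydrogen from sulfur to silicon in the Lewis adduct of a silylene with a single thiol molecule, the second half of the insertion into the S-H bond, computed in the gas phase.

Both reactions share the same reacting atoms and the same change of connectivity. In each reactant, Si8 is drawn with a negative formal charge, bears two methyl groups and is bonded to S3. S3 is drawn with a positive formal charge and bears H3 and a carbon chain. In both reactions, Si8-H3 forms and S3-H3 breaks in the same step, and Si8 and S3 are bonded to each other on both sides of the drawing. The carbon chain is two methylene units long and ends in a six-membered benzene ring. The one group changed from one reaction to the other is the fluorinated aryl group at the end of that chain. The pentafluorophenyl member has fluorine on all five ring carbons that do not carry the chain. The 3,5-difluorophenyl member has fluorine on the two meta carbons and hydrogen on the two ortho carbons and the para carbon. This group stands further off: it sits on no reacting atom and on no neighbour of one, with two methylene carbons between its ring and S3. Each product is a neutral silane in which Si8 bears two methyl groups, the former H3 and S3, and S3 bears the chain with its aryl group.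

The numbers compared are electronic energies in the gas phase; at 1.0 kcal/mol or less a gap counts as too close to call; a barrier means, for both members, the height above the reactant at its lowest located minimum; the energies at both levels rest on the geometries optimised at B3LYP-D3(BJ)/def2-SVP.

The barriers at M06-2X/def2-TZVP are 11.3 kcal/mol for the pentafluorophenyl member and 12.8 kcal/mol for the 3,5-difluorophenyl member: the two lie 1.5 kcal/mol apart, and the pentafluorophenyl member has the lower barrier.

For the pentafluorophenyl member the barrier at ωB97M-V/def2-TZVP is 12.1 kcal/mol, for the 3,5-difluorophenyl member it is 13.6 kcal/mol: the two lie 1.5 kcal/mol apart, and the pentafluorophenyl member has the lower barrier.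

Set against M06-2X/def2-TZVP, ωB97M-V/def2-TZVP moves the pentafluorophenyl member's barrier by +0.8 kcal/mol and the 3,5-difluorophenyl member's by +0.8 kcal/mol; the gap, the 3,5-difluorophenyl member's barrier less the pentafluorophenyl member's, stays at +1.5 kcal/mol: unchanged to the tenth.

Among 123 counted pairs that 117 reactions of the class form, barriers move by 1.1 kcal/mol in the median, gaps by 0.1 kcal/mol, each taken without its sign; in eight of ten pairs the gap moves by 0.3 kcal/mol at most; where the gap is called at M06-2X/def2-TZVP, in 61 pairs, the order holds at ωB97M-V/def2-TZVP in 57, turns in none and is too close to call in 4; this pair is among those counted.

With a further pair of the class in view, the gap at ωB97M-V/def2-TZVP is usually found within 0.3 kcal/mol of the gap at M06-2X/def2-TZVP; the barriers themselves move at least twice as far: 1.1 kcal/mol in the median against 0.1 kcal/mol; the 0.3 kcal/mol comes from the spread of the gaps' moves and says nothing of the error of either level.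

For this pair the gap's move is 0.0 kcal/mol: within the 0.3 kcal/mol that covers eight cases of ten; the order of the two holds, with the pentafluorophenyl member the lower at M06-2X/def2-TZVP as at ωB97M-V/def2-TZVP.

How often such an estimate holds was counted on some computed cases of the class; for further cases it may hold less often.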